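Note to self, groups on the reacting atoms first, read off the drawing of `C=CC[N+:7](=[CH2:9])[O-:8].FC(F)(F)C(F)(F)[CH:3]=[CH2:1]>>C=CC[N:7]1[CH2:9][C@@H:3](C(F)(F)C(F)(F)F)[CH2:1][O:8]1`: C9 is an unsubstituted methylene end, double-bonded to N7, and N7 carries the allyl group and O8. N7 is drawn with a positive formal charge and O8 with a negative one. C9, N7 and O8 are the reacting unit of this partner, a nitrone with nothing but hydrogens on its carbon. The allyl double bond carries no label and stands unchanged in the product, so I can treat it as a spectator in this step.

The other partner, `[CH2:1]=[CH:3]C(F)(F)C(F)(F)F`, is an alkene with a terminal methylene, C1, and a second alkene carbon, C3, which bears one hydrogen and the pentafluoroethyl group. That group is joined to C3 through its difluoromethylene carbon, so two fluorines stand on the atom right next to C3.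

Which ends pair up? The product as drawn answers that: C9 is bonded to C3 and O8 to C1, so the terminal methylene ends up on oxygen and the carbon with the fluorinated group ends up on the former nitrone carbon. Two bonds form, C9-C3 and O8-C1. C9-N7 drops to a single bond, and C3-C1 drops to a single bond. N7 and O8 stay bonded to each other, and the product holds a ring of five atoms: N7, C9, C3, C1 and O8. Neither N7 nor O8 bears a formal charge in the product. C3 is a stereocentre there, with hydrogen, the pentafluoroethyl group, C9 and C1 as its four different neighbours.

The transition state of this step is endo, and at it the reacting atoms form a ring of five. How high is that saddle point?

Each number in a solvent rests on single points at the gas-phase geometries, in electronic energy at B3LYP-D3(BJ)/def2-SVP, and is set against the gas phase; the barrier is counted from the complex of the two partners; up to 0.5 kcal/mol counts as about the same. For this step the calculation gives a barrier of 10.0 kcal/mol in the gas phase. For acetonitrile, the conductor-like model raises the barrier by 1.2 kcal/mol; SMD raises it by 0.6 kcal/mol. For toluene, the conductor-like model raises the barrier by 0.6 kcal/mol; SMD raises it by 0.3 kcal/mol: the second counts as about the same as in the gas phase. In the conductor-like model the barrier comes out 0.6 kcal/mol higher in acetonitrile than in toluene. By charge is meant the IAO charge. The labelled atoms are C1 and C3 of the alkene and C9, N7 and O8 of the nitrone unit; at them C9-C3 and O8-C1 form, C9-N7 and C3-C1 each drop to a single bond, and N7-O8 is a single bond as drawn on both sides. The labelled atoms bear 0.26 e less charge, whatever its sign, at the transition state than at the reactant end of the path. Take 100 steps computed alike whose labelled atoms bear over 0.10 e less charge, signs aside, at the transition state: acetonitrile in the conductor-like model lowers the barrier in 31 of them, leaves it about the same in 36 and raises it in 33; this step is among the 33 with the higher barrier; in SMD acetonitrile raises this step's barrier.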